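`c1ccc([N+:8](=[CH2:9])[O-:7])cc1.C[C:5]1=[CH:4]C1`

Student: What happens to the barrier when the group on N8 is changed in this addition to methylcyclopropene, and which other quantity changes along with it?

Tutor: Let us start with what the drawings show. Take the phenyl member, `[CH2:9]=[N+:8]([O-:7])c1ccccc1`. N8 carries the phenyl group and a formal positive charge, O7 is bonded to N8 and carries a formal negative charge, and C9 is a methylene end joined to N8 by a double bond. The partner is `C[C:5]1=[CH:4]C1`, a three-membered ring with a double bond between C4 and C5. C5 bears a methyl group, and C4 bears a hydrogen. This partner is the same in all four members. The whole change for the phenyl member can be written as `c1ccc([N+:8](=[CH2:9])[O-:7])cc1.C[C:5]1=[CH:4]C1>>C[C@@:5]12C[C@@H:4]1[CH2:9][N:8](c1ccccc1)[O:7]2`.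

Now look at the bonds. Two bonds form, C9-C4 and O7-C5. C4-C5 drops to a single bond, and C9-N8 drops to a single bond as well. At the transition state the reacting atoms form a ring of five atoms. In the drawn product, `C[C@@:5]12C[C@@H:4]1[CH2:9][N:8](c1ccccc1)[O:7]2`, O7 sits on C5, the carbon with the methyl group, and C9 sits on C4. The three-membered ring of the partner survives, and it shares C4 and C5 with the new ring.

Only the group on N8 differs from member to member. N8 forms neither of the new bonds, yet it is bonded directly to O7 and to C9, the two atoms of this molecule that do. In the allyl member, `C=CC[N+:8](=[CH2:9])[O-:7]`, N8 is bonded to a methylene carbon that leads on to a carbon-carbon double bond. In the (methoxycarbonyl)methyl member, `[CH2:9]=[N+:8]([O-:7])CC(=O)OC`, N8 is again bonded to a methylene carbon, and that carbon leads on to an ester group. In the cyclopropyl member, `[CH2:9]=[N+:8]([O-:7])C1CC1`, N8 is bonded to a carbon of a three-membered ring. As drawn, the allyl and (methoxycarbonyl)methyl members belong together, each with a methylene carbon on N8. The cyclopropyl member also has a saturated carbon on N8, though that carbon lies in a ring. The phenyl member stands apart, with N8 on a carbon of an aromatic ring.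

What might one guess from these drawings alone? The forecaster reasoned that methylcyclopropene would be an electron-rich partner and would react most readily with a nitrone whose accepting orbital was lowered. It expected the (methoxycarbonyl)methyl member to have the lowest barrier because its carbonyl group would pull density inductively from the nitrogen. It judged that the allyl group would do little either way and would give the baseline. It thought that the bent bonds of the cyclopropyl group would donate slightly into the nitrone and would place that barrier a little above allyl. The forecaster expected that the phenyl group would delocalize the dipole through full conjugation and would give the highest barrier of the four.

Now to the calculation: the level is ωB97M-V/def2-TZVP//B3LYP-D3(BJ)/def2-SVP in the gas phase and the energies are given in electronic energy, unless something else is named; a barrier is counted from the separated molecules. On the ranking of the four members, the blind forecast that the barriers would rise in the order the (methoxycarbonyl)methyl member, the allyl member, the cyclopropyl member and the phenyl member does not hold: in rising order of the barrier in electronic energy above the separated molecules at ωB97M-V/def2-TZVP//B3LYP-D3(BJ)/def2-SVP in the gas phase: the phenyl member, 3.2 kcal/mol; the (methoxycarbonyl)methyl member, 5.2 kcal/mol; the allyl member, 6.5 kcal/mol, and the cyclopropyl member, 6.9 kcal/mol, about the same. Across the series the calculation has a range of 3.7 kcal/mol between the lowest and the highest value of the barrier in electronic energy above the separated molecules at ωB97M-V/def2-TZVP//B3LYP-D3(BJ)/def2-SVP in the gas phase in the series. A second set of barriers comes with the geometries themselves, and it includes a barrier for the phenyl member of -1.7 kcal/mol in electronic energy above the separated molecules at B3LYP-D3(BJ)/def2-SVP in the gas phase. The series there covers a range of 3.9 kcal/mol between the lowest and the highest value of the barrier in electronic energy above the separated molecules at B3LYP-D3(BJ)/def2-SVP in the gas phase in the series.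

Next come the whole reactions, from the separated molecules to the bicyclic products: in rising order of the reaction energy in electronic energy between the separate, relaxed molecules of the two sides at ωB97M-V/def2-TZVP//B3LYP-D3(BJ)/def2-SVP in the gas phase: the phenyl member, -62.7 kcal/mol; the (methoxycarbonyl)methyl member, -61.2 kcal/mol; the allyl member, -59.4 kcal/mol, and the cyclopropyl member, -58.8 kcal/mol, about the same.

Does the reaction energy go along with the barrier here?

Among the four members, in every pair that differs in both, the lower barrier in electronic energy above the separated molecules at ωB97M-V/def2-TZVP//B3LYP-D3(BJ)/def2-SVP in the gas phase goes with the lower reaction energy between the separate, relaxed molecules of the two sides.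

Now to the transition states themselves. The bond orders are of Wiberg's kind, in the IAO basis and the charges are IAO charges, at B3LYP-D3(BJ)/def2-SVP. The transition state is early in all four members.

How far have the two new bonds come in each member? C9-C4 has made 25% of its change in bond order at the transition state of the phenyl member, and O7-C5 has made 20% of its change in bond order. The allyl group comes next: C9-C4 has made 30% of its change in bond order at the transition state of the allyl member, and O7-C5 has made 25% of its change in bond order. Then the (methoxycarbonyl)methyl group: C9-C4 has made 29% of its change in bond order at the transition state of the (methoxycarbonyl)methyl member, and O7-C5 has made 24% of its change in bond order. C9-C4 and O7-C5 are about equally far along at the transition state of the (methoxycarbonyl)methyl member. With the cyclopropyl group, C9-C4 has made 32% of its change in bond order at the transition state of the cyclopropyl member, and O7-C5 has made 25% of its change in bond order.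

The next quantity is the charge on O7 and on C5, the two atoms of the new bond. The optimised structures carry O7 with a charge of -0.48 e at the transition state of the phenyl member and C5 with a charge of 0.08 e. Beside these stand O7 with a charge of -0.46 e at the transition state of the allyl member and C5 with a charge of 0.08 e. The calculation then places O7 with a charge of -0.46 e at the transition state of the (methoxycarbonyl)methyl member and C5 with a charge of 0.08 e. The same two atoms appear as O7 with a charge of -0.47 e at the transition state of the cyclopropyl member and C5 with a charge of 0.07 e.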